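`O=[N+]([O-])c1ccc([N:7]=[N+:5]=[N-:2])cc1.N#C/[CH:8]=[CH:3]/C#N`

Look at the ring of five atoms in which the bonds change: N7, N5, N2, C3 and C8. Here is the step as drawn: `O=[N+]([O-])c1ccc([N:7]=[N+:5]=[N-:2])cc1.N#C/[CH:8]=[CH:3]/C#N>>N#C[C@H:8]1[N:7](c2ccc([N+](=O)[O-])cc2)[N:5]=[N:2][C@@H:3]1C#N`. Three of those atoms are the nitrogen chain of `[N-:2]=[N+:5]=[N:7]c1ccc([N+](=O)[O-])cc1`, where N7 carries the aryl ring with its nitro group. The other two are the alkene carbons of `N#C/[CH:8]=[CH:3]/C#N`, and each of them bears a cyano group. What changes? Two bonds form, N7-C8 and N2-C3, and the ring closes. C8-C3 drops to a single bond, and so does N7-N5.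

The step drawn here, read from left to right, is a 1,3-dipolar cycloaddition of an azide to an alkene.

Now, how high is the barrier of this step? One saddle point can carry several numbers, so which do you quote, and how far apart do they lie? We need a starting convention: the level is ωB97M-V/def2-TZVP//B3LYP-D3(BJ)/def2-SVP in the gas phase, the energies are given in electronic energy and a barrier is counted from the separated molecules, unless something else is named. On that footing, the step has a 20.1 kcal/mol barrier at ωB97M-V/def2-TZVP//B3LYP-D3(BJ)/def2-SVP in the gas phase, in electronic energy, above the separated molecules.

Bring in zero-point energy, and you read a 21.0 kcal/mol barrier at ωB97M-V/def2-TZVP//B3LYP-D3(BJ)/def2-SVP in the gas phase, in electronic energy with zero-point energy, above the separated molecules. What about enthalpy? The enthalpy of activation is the enthalpy of the saddle point minus that of the separated molecules, the heat taken up in reaching the saddle point at constant pressure. For this step the calculation finds a 20.5 kcal/mol barrier at ωB97M-V/def2-TZVP//B3LYP-D3(BJ)/def2-SVP in the gas phase, in enthalpy, above the separated molecules.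

Free energy is the next kind, and here you meet a 33.1 kcal/mol barrier at ωB97M-V/def2-TZVP//B3LYP-D3(BJ)/def2-SVP in the gas phase, in free energy (harmonic, 1 atm), above the separated molecules. What does the treatment of the low modes do? With Grimme's treatment, the step shows a 34.3 kcal/mol barrier at ωB97M-V/def2-TZVP//B3LYP-D3(BJ)/def2-SVP in the gas phase, in free energy (low modes after Grimme, 1 atm), above the separated molecules. Then comes the standard state. The harmonic treatment now gives a 31.2 kcal/mol barrier at ωB97M-V/def2-TZVP//B3LYP-D3(BJ)/def2-SVP in the gas phase, in free energy (harmonic, 1 M), above the separated molecules. With Grimme's treatment, you arrive at a 32.4 kcal/mol barrier at ωB97M-V/def2-TZVP//B3LYP-D3(BJ)/def2-SVP in the gas phase, in free energy (low modes after Grimme, 1 M), above the separated molecules.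

Turn now to the level of theory. What does each functional give? Keeping the structures of the saddle point and of the minima on both sides as B3LYP-D3(BJ)/def2-SVP gave them, the barrier in electronic energy above the separated molecules in the gas phase is 15.5 kcal/mol at B3LYP-D3(BJ)/def2-SVP, 14.2 kcal/mol at B3LYP-D3(BJ)/6-31G(d), 22.9 kcal/mol at M06-2X/def2-TZVP and 20.1 kcal/mol at ωB97M-V/def2-TZVP. Take the shifts one at a time: in electronic energy in the gas phase, the change from B3LYP-D3(BJ)/def2-SVP to B3LYP-D3(BJ)/6-31G(d)//B3LYP-D3(BJ)/def2-SVP lowers the barrier, counted from the separated molecules, by 1.3 kcal/mol. For the other comparison, in electronic energy in the gas phase, the change from B3LYP-D3(BJ)/def2-SVP to M06-2X/def2-TZVP//B3LYP-D3(BJ)/def2-SVP raises the barrier, counted from the separated molecules, by 7.4 kcal/mol.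

And if a solvent surrounds the molecules? Take one continuum treatment: going from the gas phase to a conductor-like polarizable continuum model of toluene at B3LYP-D3(BJ)/def2-SVP, in electronic energy, moves the barrier, counted from the separated molecules, by 0.1 kcal/mol: the two values count as about the same. The second treatment of that solvent goes like this: going from the gas phase to the SMD (solvation model based on density) continuum model of toluene at B3LYP-D3(BJ)/def2-SVP, in electronic energy, moves the barrier, counted from the separated molecules, by 0.4 kcal/mol: the two values count as about the same. Then comes the other solvent: going from the gas phase to a conductor-like polarizable continuum model of acetonitrile at B3LYP-D3(BJ)/def2-SVP, in electronic energy, moves the barrier, counted from the separated molecules, by 0.2 kcal/mol: the two values count as about the same. Its second treatment completes the set: going from the gas phase to the SMD (solvation model based on density) continuum model of acetonitrile at B3LYP-D3(BJ)/def2-SVP, in electronic energy, lowers the barrier, counted from the separated molecules, by 1.1 kcal/mol.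

Where does the step lead? The step has a -14.0 kcal/mol reaction energy at ωB97M-V/def2-TZVP//B3LYP-D3(BJ)/def2-SVP in the gas phase, in electronic energy, between the minima at the two ends of the path. It also shows a -7.7 kcal/mol reaction energy at B3LYP-D3(BJ)/def2-SVP in the gas phase, in electronic energy, between the minima at the two ends of the path.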